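The forecaster saw the drawn structures, the list of bonds that change, and the level and medium asked for; it saw no energy, no length and no bond order. The reactant `C[C:4](=O)[C:7](C)(C)[CH2:5][NH2:9]` carries an acetyl group and an aminomethyl group on one quaternary carbon, C7, which also bears two methyl groups. The products are `C[C:7](C)=[CH2:5]` and `C[C:4](=O)[NH2:9]`. Reading one side against the other, C4-N9 forms, C7-C4 breaks and C5-N9 breaks, while C7-C5 rises to a double bond. The reacting atoms C4, C7, C5 and N9 lie in a ring of four atoms at the transition state.

The forecaster pictured the nitrogen moving from the methylene carbon to the carbonyl carbon as a nucleophile. It reasoned that the electrons of the carbon-carbon bond being cut would flow into the new double bond as the methylene carbon released the nitrogen. The forecaster judged both products to be comfortable molecules, so the reaction energy should put no great load on the barrier. The four-centre arrangement was expected to give poor orbital overlap, and the forecaster thought that a strong carbon-carbon single bond would have to be cut with scant compensation at the saddle point. The barrier should therefore lie above those of six-centre eliminations. The forecaster argued that the two methyl groups on the quaternary carbon would support the developing alkene and would bring the nitrogen close to the carbonyl carbon, which should take something off the barrier. For the geometry, the forecaster reasoned that the nitrogen would be about midway in its transfer, shared between both carbons. The forming bond should then exceed an ordinary amide carbon-nitrogen distance, and the breaking carbon-nitrogen bond was expected to be stretched further still. The forecaster concluded that bond making and bond breaking would be roughly balanced, so the transition state should be central.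

The geometry comes first. The optimised saddle point has a single imaginary frequency of 684i cm-1, and the path runs in one stage. Along the new bond, the calculation finds C4-N9 at 1.56 Å at the transition state, against C4-N9 at 1.37 Å at the product end of the path. The blind forecast of 1.85 Å for C4-N9 at the transition state was 0.29 Å too long. The bond from nitrogen to the methylene carbon starts with C5-N9 at 1.46 Å at the reactant end of the path and stands in the saddle point with C5-N9 at 1.90 Å at the transition state. As to this distance, the forecast of 2.05 Å for C5-N9 was 0.15 Å too long, which counts as a hit. The third bond of the ring goes from C7-C4 at 1.55 Å at the reactant end of the path to C7-C4 at 2.07 Å at the transition state.

The next question is how far each bond has come, and here bond orders are Wiberg bond orders in the IAO basis and charges are IAO charges, at B3LYP-D3(BJ)/def2-SVP. By that count, C4-N9 stands at 66% of its change in bond order at the transition state, C7-C4 stands at 59% of its change in bond order and C5-N9 stands at 51% of its change in bond order. Over the set, the three forming and breaking bonds have made 59% of their change in bond order on average, with a synchronicity of 0.94 at the transition state. On the position of the saddle point along the path: the blind forecast that the transition state would be central holds: this is a central transition state.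

The energy remains. By convention, what follows is electronic energy at ωB97M-V/def2-TZVP on geometries from B3LYP-D3(BJ)/def2-SVP in the gas phase wherever nothing else is named, with each barrier counted from the minimum at the reactant end of the path. The two ends of the path are linked by a reaction energy in electronic energy between the minima at the two ends of the path at ωB97M-V/def2-TZVP//B3LYP-D3(BJ)/def2-SVP in the gas phase that comes to -0.4 kcal/mol. The geometry level itself yields a 60.3 kcal/mol barrier in electronic energy above the minimum at the reactant end of the path at B3LYP-D3(BJ)/def2-SVP in the gas phase. The climb to the four-membered saddle point is a 66.1 kcal/mol barrier in electronic energy above the minimum at the reactant end of the path at ωB97M-V/def2-TZVP//B3LYP-D3(BJ)/def2-SVP in the gas phase. Set against that value, the blind forecast of 52.0 kcal/mol for the barrier in electronic energy above the minimum at the reactant end of the path at ωB97M-V/def2-TZVP//B3LYP-D3(BJ)/def2-SVP in the gas phase was 14.1 kcal/mol too low.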